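Read the drawing first: `Br[C:9]1=[CH:6]CCC1.C1CC1[C:8](=[O:10])[O:3][OH:7]>>Br[C@@:9]12CCC[C@@H:6]1[O:7]2.C1CC1[C:8]([OH:10])=[O:3]`. On the left, C9 carries the bromine and is double-bonded to C6, which carries one hydrogen. The alkene sits in a five-membered carbon ring. On the peracid, C8 carries a cyclopropane ring, the carbonyl oxygen O10 and O3, while O3 is joined to O7, which carries H7.

The step drawn here, read from left to right, is an epoxidation of an alkene by a peracid (the Prilezhaev reaction).

Comparing the two sides, C9-O7 and C6-O7 form, so O7 ends up bridging the two ring carbons. O7-O3 and O7-H7 break, and H7-O10 forms. C9-C6 drops to a single bond, O3-C8 rises to a double bond and C8-O10 drops to a single bond.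

The carbon substituents on the double bond would normally make it electron-rich and quick to react. The forecaster reasoned that the bromine would pull electron density away and make the alkene a poorer nucleophile. The barrier should then sit above that of plain cyclopentene. The cyclopropyl group on the peracid should change little. For the overall energy, the forecaster argued that two strong carbon-oxygen bonds would replace a weak oxygen-oxygen bond and a carbon-carbon pi bond. The fused ring and the bromine on the epoxide carbon might add some cost. The forecaster expected the step to stay downhill all the same.

Here the level is ωB97M-V/def2-TZVP//B3LYP-D3(BJ)/def2-SVP in the gas phase, energies are told in electronic energy and a barrier is measured from the separated molecules, save where something else is named. The calculation arrives at a 24.0 kcal/mol barrier above the separated molecules, in electronic energy at ωB97M-V/def2-TZVP//B3LYP-D3(BJ)/def2-SVP in the gas phase. The blind forecast of 19.0 kcal/mol for the barrier in electronic energy above the separated molecules at ωB97M-V/def2-TZVP//B3LYP-D3(BJ)/def2-SVP in the gas phase lies 5.0 kcal/mol under the calculated value.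

That number is only the bare electronic energy of the saddle point, and a chemist planning a reaction will meet other versions of it. Next comes a 23.7 kcal/mol barrier above the separated molecules, in electronic energy with zero-point energy at ωB97M-V/def2-TZVP//B3LYP-D3(BJ)/def2-SVP in the gas phase. At B3LYP-D3(BJ)/def2-SVP in the gas phase, electronic energy with zero-point energy in place of electronic energy moves the barrier, counted from the separated molecules, by 0.3 kcal/mol: the two values count as about the same.

The enthalpy of activation is the heat content of the saddle point minus that of the separated molecules, with vibrational and thermal terms counted in. For this step the enthalpy version is a 23.7 kcal/mol barrier above the separated molecules, in enthalpy at ωB97M-V/def2-TZVP//B3LYP-D3(BJ)/def2-SVP in the gas phase. At B3LYP-D3(BJ)/def2-SVP in the gas phase, enthalpy in place of electronic energy moves the barrier, counted from the separated molecules, by 0.3 kcal/mol: the two values count as about the same.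

Free energy brings a 35.4 kcal/mol barrier above the separated molecules, in free energy (harmonic, 1 atm) at ωB97M-V/def2-TZVP//B3LYP-D3(BJ)/def2-SVP in the gas phase. At B3LYP-D3(BJ)/def2-SVP in the gas phase, free energy (harmonic, 1 atm) in place of electronic energy raises the barrier, counted from the separated molecules, by 11.4 kcal/mol. Going to the other standard state gives a 33.5 kcal/mol barrier above the separated molecules, in free energy (harmonic, 1 M) at ωB97M-V/def2-TZVP//B3LYP-D3(BJ)/def2-SVP in the gas phase. The treatment of low modes brings a 36.8 kcal/mol barrier above the separated molecules, in free energy (low modes after Grimme, 1 atm) at ωB97M-V/def2-TZVP//B3LYP-D3(BJ)/def2-SVP in the gas phase. Both changes at once give a 34.9 kcal/mol barrier above the separated molecules, in free energy (low modes after Grimme, 1 M) at ωB97M-V/def2-TZVP//B3LYP-D3(BJ)/def2-SVP in the gas phase. At B3LYP-D3(BJ)/def2-SVP in the gas phase, free energy (low modes after Grimme, 1 M) in place of electronic energy raises the barrier, counted from the separated molecules, by 10.9 kcal/mol.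

Now keep the geometries and change the method. On the geometries optimised at B3LYP-D3(BJ)/def2-SVP, the saddle point's and those of the minima on both sides, the barrier in electronic energy above the separated molecules in the gas phase comes to 10.9 kcal/mol at B3LYP-D3(BJ)/def2-SVP, 14.6 kcal/mol at PBE0-D3(BJ)/def2-SVP, 21.8 kcal/mol at ωB97X-D/def2-SVP and 24.0 kcal/mol at ωB97M-V/def2-TZVP. From B3LYP-D3(BJ)/def2-SVP to PBE0-D3(BJ)/def2-SVP//B3LYP-D3(BJ)/def2-SVP the barrier, counted from the separated molecules, rises by 3.7 kcal/mol; both barriers are in electronic energy in the gas phase. With the third method, from B3LYP-D3(BJ)/def2-SVP to ωB97X-D/def2-SVP//B3LYP-D3(BJ)/def2-SVP the barrier, counted from the separated molecules, rises by 10.9 kcal/mol; both barriers are in electronic energy in the gas phase.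

That leaves where the step leads. The separated molecules show a -53.0 kcal/mol reaction energy between the separate, relaxed molecules of the two sides, in electronic energy at ωB97M-V/def2-TZVP//B3LYP-D3(BJ)/def2-SVP in the gas phase. The blind forecast of -50.0 kcal/mol for the reaction energy in electronic energy between the separate, relaxed molecules of the two sides at ωB97M-V/def2-TZVP//B3LYP-D3(BJ)/def2-SVP in the gas phase lies 3.0 kcal/mol over the calculated value. The path's two ends show a -55.8 kcal/mol reaction energy between the minima at the two ends of the path, in electronic energy at ωB97M-V/def2-TZVP//B3LYP-D3(BJ)/def2-SVP in the gas phase. The same pair of minima also gives a -55.7 kcal/mol reaction energy between the minima at the two ends of the path, in electronic energy at B3LYP-D3(BJ)/def2-SVP in the gas phase.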